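A phenyl group and a furan ring sit on one carbon of a small ring, next to the ring oxygen, and a methylene group stands beside that carbon: `O=[C:2]1[CH2:3][C@:7](c2ccccc2)(c2ccoc2)[O:5]1>>O=[C:2]=[O:5].c1ccc([C:7](c2ccoc2)=[CH2:3])cc1`. The step drawn here, read from left to right, is a loss of carbon dioxide from a beta-lactone ([2+2] cycloreversion to an alkene).

What is the reactant? Its lactone ring has four members, read round as C2, C3, C7 and O5. C2 is the carbonyl carbon: it bears the exocyclic oxygen and is bonded to both C3 and O5. C3 is the methylene carbon, with two hydrogens and no other substituent.

What sits on C7? This carbon has four different neighbours: O5, C3, the phenyl group and the furan ring, and it is drawn with a defined configuration. The furan ring is joined through a ring carbon that is not bonded to the furan oxygen. Neither the phenyl group nor the furan ring stands on C2 or C3.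

Which bonds change? Two ring bonds break, C3-C2 and C7-O5, and they lie opposite each other in the ring. Each of the remaining two ring bonds rises to a double bond: C3-C7 and O5-C2.

What are the products? The four-membered ring is gone, and two molecules stand in its place. C2 now bears two double bonds to oxygen, one of them to O5, in `O=C=O`. The new double bond between C3 and C7 lies in `[CH2:3]=[C:7](c1ccccc1)c1ccoc1`, where C3 is a methylene end and C7 bears the phenyl group and the furan ring, with no stereocentre left.

Barriers from the reactant at its lowest located minimum, in electronic energy, in the gas phase, on geometries optimised at B3LYP-D3(BJ)/def2-SVP. This step's barrier is 26.1 kcal/mol at B3LYP/def2-SVP and 25.1 kcal/mol at B3LYP-D3(BJ)/def2-SVP: it moves by -1.0 kcal/mol. That move has a median of -0.8 kcal/mol in its class (167 steps computed alike) and runs from -1.3 kcal/mol to -0.5 kcal/mol in eight of ten: this step lies inside that span. Add the class's median to a barrier at B3LYP/def2-SVP: in eight of ten or more of these steps the sum lay within 0.5 kcal/mol of the barrier at B3LYP-D3(BJ)/def2-SVP; on a next step of the class allow for as much. On this step itself 26.1 kcal/mol with the median added gives 25.3 kcal/mol, 0.2 kcal/mol from the 25.1 kcal/mol at B3LYP-D3(BJ)/def2-SVP: within that allowance; taken as it is, the barrier at B3LYP/def2-SVP misses that at B3LYP-D3(BJ)/def2-SVP by 1.0 kcal/mol; this step is itself among the 167 steps counted.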